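The bonds to be made and broken stand between the labelled atoms of `C=CC(=O)[C@@H]1C[C@H:3]2[N:7]=[N:8][C@@H:6]1[CH:1]=[N:2]2>>C=CC(=O)[C@@H]1C[CH:3]=[N:2][CH:1]=[CH:6]1.[N:8]#[N:7]`. As drawn, from left to right, this step is a retro-Diels-Alder loss of dinitrogen from the bridged adduct of an azine and an alkene or allene. On the left is one molecule, a bicycle whose two bridgehead carbons, C3 and C6, are joined by three bridges of two atoms each: N7 and N8 with a double bond between them, C1 and N2 with a double bond between them, and a saturated two-carbon bridge. On the right are two molecules. One is dinitrogen, `[N:8]#[N:7]`. The other, `C=CC(=O)[C@H]1[CH:6]=[CH:1][N:2]=[CH:3]C1`, is a single ring of six atoms, one of them nitrogen, holding a carbon-nitrogen double bond and a carbon-carbon double bond. C6-N8 breaks and N7-C3 breaks, and these are the two links that tie the nitrogen pair to the rest of the molecule. N8-N7 rises to a triple bond. C3-N2 rises to a double bond, C6-C1 rises to a double bond, and N2-C1 drops to a single bond. No pair of atoms that is apart on the left is bonded on the right. C3, C6 and C1 each carry one hydrogen, and N2 carries none. The vinyl ketone group stands on the ring carbon bonded to C6. The class is one in which one molecule becomes two; for both reaction energies the reactant side's energy is taken off the product side's: a difference between the separate, relaxed molecules of the two sides; energies, geometries and harmonic frequencies alike come from B3LYP-D3(BJ)/def2-SVP, gas phase. This step has an electronic reaction energy of -30.5 kcal/mol; with zero-point energy it stands at -34.9 kcal/mol: a correction of -4.4 kcal/mol. The correction is a change in zero-point energy, the energy that every vibration keeps even at absolute zero: one molecule ends as two, so some vibrations have turned into free motion, and the product side holds less zero-point energy. Taking every class together, over 8,144 computed steps in which one molecule becomes two, none larger than 24 non-hydrogen atoms, the corrections centre on a median of -3.8 kcal/mol, with four in five between -5.0 kcal/mol and -2.4 kcal/mol; a step of an unknown class can go by this: take 3.8 kcal/mol off its electronic reaction energy, give or take 1.4 kcal/mol. The 538 steps counted for this class have their median correction at -4.1 kcal/mol, and four in five of the corrections lie between -4.4 kcal/mol and -3.8 kcal/mol; this step lies at the lower end of that range. Knowing the class sharpens the estimate: take 4.1 kcal/mol off the electronic reaction energy of a further step to reach the one with zero-point energy, margin 0.3 kcal/mol, as far as that range reaches from the median; it is the correction's spread that the margin measures: how accurate the reaction energy is at this level is another matter. For this step the coarser estimate is -34.3 kcal/mol, the computed value -34.9 kcal/mol: 0.6 kcal/mol away, inside the coarser rule's margin of 1.4 kcal/mol. With the class's median instead, -30.5 kcal/mol less 4.1 kcal/mol makes -34.6 kcal/mol, 0.3 kcal/mol away from the computed -34.9 kcal/mol, inside the class's margin of 0.3 kcal/mol; on this step the class's rule is the closer of the two.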